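`C[CH:8]=[O:1].N[C:3]1([OH:5])N=[CH:4]1`

Two bonds have to be made, C8-C4 and O1-H5, and two have to be broken, C3-C4 and O5-H5. The partners are acetaldehyde, `C[CH:8]=[O:1]`, and a three-membered ring, `N[C:3]1([OH:5])N=[CH:4]1`, in which C3 carries an amino group and the hydroxyl group O5-H5, while C4 is doubly bonded to the ring nitrogen. In the product `C[CH:8]([OH:1])/[CH:4]=N\[C:3](N)=[O:5]` the small ring is open. C4 is now attached to C8, the former aldehyde carbon, and O1 holds the former H5 as a hydroxyl group. As drawn, C8-O1 drops to a single bond, and C3-O5 rises to a double bond, which leaves C3 as the carbonyl carbon of a urea-like end group. Following the changing bonds from atom to atom gives the sequence C8, O1, H5, O5, C3, C4 and back to C8. At the saddle point the reacting atoms form a ring of six atoms, and all four bond events belong to this one step.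

The structures say which bonds change; they do not say what the passage costs. How high is the barrier, and how far does the number depend on the level at which the energy is evaluated? For the convention, the level is B3LYP-D3(BJ)/def2-SVP in the gas phase and the energies are given in electronic energy, unless something else is named; a barrier is counted from the separated molecules. The other levels enter as single points on the saddle point and minima optimised at that level.

The shifts come before the barriers themselves, beginning with the level that keeps the basis set of the geometry: set against B3LYP-D3(BJ)/def2-SVP, B3LYP/def2-SVP//B3LYP-D3(BJ)/def2-SVP raises the barrier, counted from the separated molecules, by 5.7 kcal/mol, both in electronic energy in the gas phase. Next is the first of the two levels with the triple-zeta basis set: set against B3LYP-D3(BJ)/def2-SVP, M06-2X/def2-TZVP//B3LYP-D3(BJ)/def2-SVP raises the barrier, counted from the separated molecules, by 9.1 kcal/mol, both in electronic energy in the gas phase. For the remaining level, set against B3LYP-D3(BJ)/def2-SVP, ωB97M-V/def2-TZVP//B3LYP-D3(BJ)/def2-SVP raises the barrier, counted from the separated molecules, by 8.4 kcal/mol, both in electronic energy in the gas phase.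

What do the barriers themselves amount to? The starting value is a barrier of 8.1 kcal/mol in electronic energy above the separated molecules at B3LYP-D3(BJ)/def2-SVP in the gas phase. The first single point yields a barrier of 13.8 kcal/mol in electronic energy above the separated molecules at B3LYP/def2-SVP//B3LYP-D3(BJ)/def2-SVP in the gas phase. Then comes a barrier of 17.1 kcal/mol in electronic energy above the separated molecules at M06-2X/def2-TZVP//B3LYP-D3(BJ)/def2-SVP in the gas phase. The series closes with a barrier of 16.5 kcal/mol in electronic energy above the separated molecules at ωB97M-V/def2-TZVP//B3LYP-D3(BJ)/def2-SVP in the gas phase.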